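Two groups sit next to the reacting carbons in `C[C:6]1=[CH:1][CH2:4][C:9](c2cccc(Cl)c2)=[CH:10][CH2:7]1>>C[c:6]1[cH:1][cH:4][c:9](-c2cccc(Cl)c2)[cH:10][cH:7]1.[H][H]`: a methyl group on C6, beside C7, and a chlorophenyl group on C9, beside C4. The step drawn here, read from left to right, is a loss of dihydrogen from a cyclohexa-1,4-diene to an arene.

I read a substrate like this the way I read any other, with a pencil, atom by atom round the drawing. The six-membered ring of the diene runs C6, C1, C4, C9, C10, C7 and back to C6. It has two double bonds as drawn, C1-C6 and C10-C9, and two methylene carbons, C4 and C7, which keep those double bonds apart. C4 carries H4 and a second hydrogen. C7 carries H7 and a second hydrogen. Neither carbon bears any group apart from these hydrogens. By either route round the ring, two atoms lie between C4 and C7: C1 and C6 one way, C9 and C10 the other.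

Each methylene carbon has one neighbour with a substituent and one neighbour with a plain hydrogen. C4 sits between C9, with the chlorophenyl group, and C1, with a hydrogen. C7 sits between C6, with the methyl group, and C10, with a hydrogen. C6 and C9 stand opposite each other in the ring, so the two substituents end up para on the arene. The chlorine is on the outer ring, meta to the carbon bonded to C9, and that outer ring has no bond that changes. The methyl group has none either.

Now the bookkeeping. Two bonds break, H4-C4 and C7-H7, and one new bond forms, H4-H7, in the same step. That new bond is the dihydrogen `[H][H]`, which leaves the ring. The second hydrogens stay where they are, so C4 and C7 each end with one hydrogen. The ring bonds change as well. C4-C1, C4-C9, C6-C7 and C7-C10, all single in the diene as drawn, gain double-bond character. C1-C6 and C10-C9 give up double-bond character. All six carbons stay in the ring, and the bond from C9 to the outer ring stays in place. What remains is the arene `C[c:6]1[cH:1][cH:4][c:9](-c2cccc(Cl)c2)[cH:10][cH:7]1`, with the methyl group on C6 and the chlorophenyl group on C9.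

A bond's progress is the share made of its change in Wiberg bond order from end to end of the path; the energies, electronic, in the gas phase, at B3LYP-D3(BJ)/def2-SVP, count from the minimum at the reactant end of the path. The step has a barrier of 46.3 kcal/mol and a reaction energy of -1.6 kcal/mol. At the saddle point H4-H7 measures 1.03 Å (bond order 0.43), H4-C4 measures 1.50 Å (bond order 0.46) and C7-H7 measures 1.51 Å (bond order 0.45). The 45 steps of its class, computed alike, have a median of 47% for how far the three forming and breaking bonds have come at the saddle point, and eight of ten lie between 46% and 48%; here it is 48% on the mean: this step lies at the upper edge of that span, within a point of its end. Up to a reaction energy of -3.4 kcal/mol, their median, these steps make up the more downhill half, with saddle points at a median of 46%; the other half at 48%: in this class the bonds have come less far at the saddle points of the more downhill steps; this step is of the less downhill half. Its class beside two others computed alike, in the order of their median reaction energies; each gives that median and the median of how far the bonds have come at the saddle points: a Curtius rearrangement, 165 steps: -47.7 kcal/mol, 35%; a rearrangement of an isocyanide to a nitrile, 195 steps: -19.3 kcal/mol, 61%; this step's class, 45 steps: -3.4 kcal/mol, 47%. Within one point of the median of this step's class: there lie eight of ten or more of its steps, and so much a next step of the class has to allow for; less far the more downhill that next step is. At the more reliable ωB97M-V/def2-TZVP the median reaction energy for the Curtius rearrangement would be about -56 kcal/mol in place of -47.7 kcal/mol.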